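Note to self on this step. On seeing `COC(=O)[CH:3]=[N+:7]=[N-:8].CO[C:6]#[CH:1]>>COC(=O)[C@H:3]1[N:7]=[N:8][C:6](OC)=[CH:1]1` the forecaster thought that the two molecules would be electronically complementary.

As drawn, from left to right, this step is a 1,3-dipolar cycloaddition of a diazo compound to an alkyne.

Partner A is `COC(=O)[CH:3]=[N+:7]=[N-:8]`, which bears C3, N7 and N8, and partner B is `[CH:1]#[C:6]OC`, which bears C1 and C6. Reading the drawing: C3 carries the ester group and C6 carries the methoxy group. C3-C1 forms, N8-C6 forms, C3-N7 drops to a single bond, C1-C6 drops from a triple to a double bond, and the product is a ring of five atoms.

The forecaster reasoned that the ester group would pull density from C3 and lower the empty orbital of the diazo unit. It reasoned that the methoxy group would push density into the triple bond and raise its filled orbital. The empty orbital was thought to sit mainly on C3 (probably a mistake, as in a diazo ester it lies more on the nitrogens) and the filled one mainly on C1. The forecaster concluded that the interaction between C3 and C1 would dominate and that this bond would run well ahead of the other. On the same premise, N8 and C6 were thought to be the less reactive ends, so the forecaster expected N8-C6 to stay long at the saddle point. The same electronic match was expected to keep the barrier down. The forecaster judged that both molecules would stay close to their own geometries at the saddle point. The alkyne should bend only slightly and the diazo unit should stay nearly linear. From that the forecaster concluded that the transition state would be early.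

Now the calculation, beginning with the geometry. The saddle point has a single imaginary frequency of 499i cm-1, and along the path the bonds change in one stage. What about the two contacts there? The optimised structure has C3-C1 at 2.28 Å at the transition state. The forecast of 2.20 Å for C3-C1 is 0.08 Å shorter than the calculated value and counts as a hit. Across the ring, the same structure has N8-C6 at 2.24 Å. The forecast of 2.65 Å for N8-C6 is 0.41 Å longer than the calculated value. For scale, the finished ring has C3-C1 at 1.49 Å at the product end of the path and N8-C6 at 1.43 Å. In the imaginary mode itself, C3-C1 makes up 57% of the stretching of the two forming bonds in the imaginary mode, and N8-C6 makes up 43% of the stretching of the two forming bonds in the imaginary mode.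

How far have the bonds come by the saddle point? Bond orders are Wiberg bond orders in the IAO basis and charges are IAO charges, at B3LYP-D3(BJ)/def2-SVP. The two new bonds show a bond order of 0.28 for C3-C1 at the transition state and a bond order of 0.26 for N8-C6. Alongside them, the structure has a bond order of 1.27 for C3-N7, a bond order of 2.43 for C1-C6 and a bond order of 2.31 for N7-N8. C3-C1 has made 28% of its change in bond order, and N8-C6 has made 24% of its change in bond order. On average the two forming bonds stand at 26% of their change in bond order, with a synchronicity of 0.93 at the transition state. The two bonds are more nearly in step than in the forecast, which had C3-C1 running well ahead. The blind forecast that the transition state would be early holds: the saddle point is early.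

Where does the charge go? Partner A has given up 0.07 e of charge at the transition state, and partner B has taken up 0.07 e of charge at the transition state. On the frontier orbitals, the gap from the HOMO of partner A to the LUMO of partner B at B3LYP-D3(BJ)/def2-SVP, 8.2 eV, is larger than the gap from the HOMO of partner B to the LUMO of partner A at B3LYP-D3(BJ)/def2-SVP, 4.6 eV.

Energies come last in these notes. Unless something else is named, an energy here is an electronic energy at ωB97M-V/def2-TZVP on geometries from B3LYP-D3(BJ)/def2-SVP in the gas phase and a barrier is counted from the separated molecules. Start with the overall step: the calculation arrives at a reaction energy of -58.5 kcal/mol between the separate, relaxed molecules of the two sides, in electronic energy at ωB97M-V/def2-TZVP//B3LYP-D3(BJ)/def2-SVP in the gas phase. Then the cost of reaching the saddle point, split by partner. The electronic distortion energy of partner A at B3LYP-D3(BJ)/def2-SVP in the gas phase, 19.3 kcal/mol, is larger than that of partner B, 10.4 kcal/mol. The 19.3 kcal/mol of electronic energy to distort partner A, the 10.4 kcal/mol of electronic energy to distort partner B and the electronic interaction energy of -14.0 kcal/mol between them add up to the barrier of 15.7 kcal/mol in electronic energy above the separated molecules at B3LYP-D3(BJ)/def2-SVP in the gas phase. How high is the climb in the figure to remember? It stands as a barrier that comes to 18.9 kcal/mol above the separated molecules, in electronic energy at ωB97M-V/def2-TZVP//B3LYP-D3(BJ)/def2-SVP in the gas phase. The blind forecast of 16.5 kcal/mol for the barrier in electronic energy above the separated molecules at ωB97M-V/def2-TZVP//B3LYP-D3(BJ)/def2-SVP in the gas phase lies 2.4 kcal/mol under the calculated value.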